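Start with what you can read off the drawing: `N#Cc1cccc([C:7]#[N+:4][O-:5])c1.C[C:3]#[C:1]C=O>>C[c:3]1[o:5][n:4][c:7](-c2cccc(C#N)c2)[c:1]1C=O`. Partner A is `N#Cc1cccc([C:7]#[N+:4][O-:5])c1`, which bears N4, O5 and C7, and partner B is `C[C:3]#[C:1]C=O`, which bears C1 and C3. Look at the chain C7, N4, O5 in partner A. C7 carries an aryl ring with a cyano group on it, N4 has a formal positive charge, and the terminal O5 has a formal negative charge. Now look at partner B: C1 carries the aldehyde group and C3 the methyl group.

What has to happen? Two bonds form, C7-C1 and O5-C3. Join those atoms up and you have a ring of five atoms, `Cc1onc(-c2cccc(C#N)c2)c1C=O`. The step drawn here, read from left to right, is a 1,3-dipolar cycloaddition of a nitrile oxide to an alkyne.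

What would you expect from these structures? The forecaster reasoned that the aldehyde group pulled density from C1 and made C3 the electrophilic end of the alkyne. It expected the terminal oxygen of the dipole to find its leading orbital overlap at C3. The forecaster pictured the carbon-carbon pairing as the stiffer contact of longer range, and it expected that bond to stay quite long at the transition state. The oxygen-carbon contact should be the more compressed of the two. The forecaster concluded that O5-C3 would be further along than C7-C1 at the transition state. The forecaster reasoned that activation of the alkyne by its aldehyde would lower the barrier and that the cyano-bearing aryl ring would raise it.

Now go to the saddle point. How long are the two new contacts? The optimised structure has 2.30 Å for C7-C1 and 2.18 Å for O5-C3 at the transition state. The forecast of 2.25 Å for C7-C1 turned out 0.05 Å too short, which counts as a hit. For the oxygen-carbon distance, the forecast of 2.15 Å for O5-C3 turned out 0.03 Å too short, which counts as a hit. Compare the finished ring, which has a C7-C1 distance of 1.46 Å at the product end of the path and an O5-C3 distance of 1.33 Å.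

To follow the bonds, you need one definition: by bond order is meant the Wiberg bond order in the IAO basis, by charge the IAO charge, at B3LYP-D3(BJ)/def2-SVP. How far has each bond come? The bond order of C7-C1 at the transition state, 0.23, and that of O5-C3, 0.24, are about the same. The two forming bonds have made 20% of their change in bond order on average at the transition state. On the balance between the two bonds, the blind forecast that O5-C3 would be further along than C7-C1 at the transition state does not hold: C7-C1 and O5-C3 are about equally far along at the transition state. The bonds already present in the partners show a bond order of 1.40 for N4-O5 at the transition state, a bond order of 2.11 for C7-N4 and a bond order of 2.43 for C1-C3. Where between reactant and product does this point lie? The saddle point is early, and the path has a single stage.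

Which way does charge move on the way there? Partner A has given up 0.03 e of charge at the transition state, and partner B has taken up 0.03 e of charge at the transition state.

Turn now to the energy. What follows is electronic energy at ωB97M-V/def2-TZVP on geometries from B3LYP-D3(BJ)/def2-SVP in the gas phase, with each barrier counted from the separated molecules, wherever nothing else is named. What does it cost to bend each partner into shape? The electronic distortion energy of partner B at B3LYP-D3(BJ)/def2-SVP in the gas phase, 8.6 kcal/mol, is smaller than that of partner A, 17.2 kcal/mol. Set beside that cost is an electronic interaction energy of -18.6 kcal/mol between the two distorted partners at the transition state at B3LYP-D3(BJ)/def2-SVP in the gas phase. So how high is the barrier? The calculation gives a 10.9 kcal/mol barrier above the separated molecules, in electronic energy at ωB97M-V/def2-TZVP//B3LYP-D3(BJ)/def2-SVP in the gas phase. The blind forecast of 12.0 kcal/mol for the barrier in electronic energy above the separated molecules at ωB97M-V/def2-TZVP//B3LYP-D3(BJ)/def2-SVP in the gas phase turned out 1.1 kcal/mol too high, which counts as a hit. And where does the step end? It closes with a reaction energy that comes to -87.7 kcal/mol between the separate, relaxed molecules of the two sides, in electronic energy at ωB97M-V/def2-TZVP//B3LYP-D3(BJ)/def2-SVP in the gas phase.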